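Which bonds change when this beta-lactone breaks up, and what sits at each of its reacting atoms?

Read the groups on the reacting atoms straight from the drawing: `CC(=O)OC[C@@:7]1(c2ccccc2)[CH2:4][C:6](=O)[O:9]1>>CC(=O)OC[C:7](c1ccccc1)=[O:9].O=[C:6]=[CH2:4]`.

As drawn, from left to right, this step is a [2+2] cycloreversion of a beta-lactone to a ketene and a carbonyl compound.

In the reactant, C7 carries a phenyl ring and an acetoxymethyl group, a methylene carbon bearing the single-bonded oxygen of an acetate ester. Its two remaining bonds go to the ring atoms C4 and O9. C4 is a methylene carbon with two hydrogens, bonded to C7 on one side and to C6 on the other. C6 is the carbonyl carbon of the lactone: it carries the exocyclic carbonyl oxygen and is bonded to O9. O9 is the ring oxygen, linking C6 to C7. These four atoms make up a four-membered ring, and C7 is a stereocentre as drawn.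

Two bonds of that ring break in the step: C4-C7 and O9-C6. C7-O9 rises to a double bond, which gives a ketone with the phenyl ring and the acetoxymethyl group on its carbonyl carbon C7; the stereocentre at C7 is gone in this product. C4-C6 rises to a double bond in the second product, ketene, where C6 carries two double bonds, one to C4 and one to its carbonyl oxygen.

A barrier is counted from the reactant at its lowest located minimum; every barrier here is an electronic energy at B3LYP-D3(BJ)/def2-SVP; nothing was optimised in a solvent model: the gas-phase geometries are kept, and the energy in such a model is computed on them as they are.

This step's barrier is 47.2 kcal/mol in a conductor-like polarizable continuum model of acetonitrile and 47.6 kcal/mol in the SMD (solvation model based on density) continuum model of acetonitrile: the change of model shifts the barrier by +0.4 kcal/mol.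

In the class as counted, 167 steps, eight of ten shifts lie from +0.3 kcal/mol to +0.8 kcal/mol, around a median of +0.5 kcal/mol; this step belongs to those counted and lies within that span.

With a further step of the class in view, the estimate of the barrier in the SMD model of acetonitrile is the value in the conductor-like model of acetonitrile plus 0.5 kcal/mol, in most cases within 0.3 kcal/mol (so far does the span reach from its median); the margin is on the shift alone, not on how true either model is; more than half of the median shift is margin here (0.3 kcal/mol of 0.5 kcal/mol): the direction carries to a further step, the size much less so.

With this step's own numbers the rule reads 47.2 kcal/mol plus 0.5 kcal/mol, or 47.7 kcal/mol, beside 47.6 kcal/mol computed in the SMD model of acetonitrile; the two lie 0.1 kcal/mol apart, inside the margin; with nothing added the gap would be 0.4 kcal/mol.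

How often such an estimate holds was counted on some computed cases of the class; for further cases it may hold less often.

On the same geometries the more reliable ωB97M-V/def2-TZVP puts this step's gas-phase barrier 7.9 kcal/mol higher than B3LYP-D3(BJ)/def2-SVP does.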